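`C/[N+:3]([CH2-:2])=[CH:5]/C#N.C/[CH:8]=[CH:7]/[N+](=O)[O-]`

A cyano group sits on C5 and a methyl group on N3 of `C/[N+:3]([CH2-:2])=[CH:5]/C#N`, where N3 is bonded to C2 and double-bonded to C5; in `C/[CH:8]=[CH:7]/[N+](=O)[O-]`, a nitro group sits on C7 and a methyl group on C8, and a double bond joins these two carbons. These two molecules give `C[N:3]1[CH2:2][C@@H:8](C)[C@H:7]([N+](=O)[O-])[C@H:5]1C#N`. As drawn, from left to right, this step is a 1,3-dipolar cycloaddition of an azomethine ylide to an alkene. The ylide is drawn as an open chain of three atoms, C2, N3 and C5, with a formal positive charge on N3 and a formal negative charge on C2. C2 is a methylene end, and C5 bears one hydrogen. The alkene carries one hydrogen on each of its two reacting carbons, and its methyl and nitro groups are drawn trans across the double bond. On the product side, C5-C7 and C2-C8 are the new bonds. C7-C8 drops to a single bond. The double bond at N3 is gone, and N3 is a neutral amine nitrogen with three single bonds; the formal charges on N3 and C2 are gone with it. The product holds a five-membered ring with one nitrogen atom. C5, C7 and C8 are each drawn as stereocentres bearing one hydrogen. One set of geometries, optimised at B3LYP-D3(BJ)/def2-SVP, serves both levels; by reaction energy is meant the difference between the separate, relaxed molecules of the two sides; all energies are electronic energies in the gas phase. For this step the calculation gives a reaction energy of -57.9 kcal/mol at M06-2X/def2-TZVP and of -62.6 kcal/mol at ωB97M-V/def2-TZVP, a shift of -4.7 kcal/mol. For this class (449 counted steps), shifts run from -5.3 kcal/mol to -3.6 kcal/mol in eight cases of ten, with a median of -4.5 kcal/mol; this step is among those counted and lies inside that span. For a further step in this class, the reaction energy at ωB97M-V/def2-TZVP is estimated as the one at M06-2X/def2-TZVP less 4.5 kcal/mol, give or take 0.9 kcal/mol (how far that span reaches from its median); the margin is on the shift between the two levels alone, not on how accurate either level is. Worked on this step, -57.9 kcal/mol less 4.5 kcal/mol makes -62.4 kcal/mol; the value computed at ωB97M-V/def2-TZVP is -62.6 kcal/mol; the two values lie 0.2 kcal/mol apart, inside the margin.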